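A: Take the step `C[C:7]1=[CH:3][C:1](=O)[C@@H:4]1c1ccncc1>>C/[C:7]([CH:3]=[C:1]=O)=[CH:4]/c1ccncc1`. C1 carries the carbonyl oxygen and C7 the methyl group. C3 bears a hydrogen, and C4 bears a hydrogen and the pyridine ring. These four carbons make up a four-membered ring.

B: Which bonds have to change to reach the open chain on the right?

A: C1-C4 breaks. C1-C3 rises to a double bond, C7-C4 rises to a double bond, and C3-C7 drops to a single bond. As drawn, from left to right, this step is an electrocyclic ring opening of a cyclobutenone to a vinylketene.

B: Where were the structures along this path found?

A: The saddle point and the minima on both sides were optimised at B3LYP-D3(BJ)/def2-SVP, in gas phase. Every other level is a single point on those geometries.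

B: So two things are open. How high is the barrier to breaking C1-C4, and what is the reaction energy? And how far does each number differ from level to level?

A: What follows is electronic energy at B3LYP-D3(BJ)/def2-SVP in the gas phase, with each barrier counted from the minimum at the reactant end of the path, wherever nothing else is named. Opening the ring costs a 24.5 kcal/mol barrier above the minimum at the reactant end of the path, in electronic energy at B3LYP-D3(BJ)/def2-SVP in the gas phase. Between the two ends, the calculation has a reaction energy of -2.0 kcal/mol between the minima at the two ends of the path, in electronic energy at B3LYP-D3(BJ)/def2-SVP in the gas phase.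

B: Which level comes next?

A: B3LYP/def2-SVP, which shares its basis set with the geometry's own level. The ring opening there costs a 25.1 kcal/mol barrier above the minimum at the reactant end of the path, in electronic energy at B3LYP/def2-SVP//B3LYP-D3(BJ)/def2-SVP in the gas phase. The same single points give a reaction energy of -1.4 kcal/mol between the minima at the two ends of the path, in electronic energy at B3LYP/def2-SVP//B3LYP-D3(BJ)/def2-SVP in the gas phase. In electronic energy in the gas phase, the change from B3LYP-D3(BJ)/def2-SVP to B3LYP/def2-SVP//B3LYP-D3(BJ)/def2-SVP moves the barrier, counted from the minimum at the reactant end of the path, by 0.6 kcal/mol: the two values count as about the same.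

B: And with another basis set?

A: Take B3LYP-D3(BJ)/6-31G(d). Its single points put the saddle point at a 24.9 kcal/mol barrier above the minimum at the reactant end of the path, in electronic energy at B3LYP-D3(BJ)/6-31G(d)//B3LYP-D3(BJ)/def2-SVP in the gas phase. For the two ends they give a reaction energy of -1.0 kcal/mol between the minima at the two ends of the path, in electronic energy at B3LYP-D3(BJ)/6-31G(d)//B3LYP-D3(BJ)/def2-SVP in the gas phase. In electronic energy in the gas phase, the change from B3LYP-D3(BJ)/def2-SVP to B3LYP-D3(BJ)/6-31G(d)//B3LYP-D3(BJ)/def2-SVP moves the barrier, counted from the minimum at the reactant end of the path, by 0.4 kcal/mol: the two values count as about the same.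

B: Which levels remain?

A: M06-2X/6-311+G(d,p) and M06-2X/def2-TZVP, then ωB97X-D/6-311+G(d,p). The ring opening on the first of these costs a 27.6 kcal/mol barrier above the minimum at the reactant end of the path, in electronic energy at M06-2X/6-311+G(d,p)//B3LYP-D3(BJ)/def2-SVP in the gas phase. Its figure for the two ends is a reaction energy of -1.2 kcal/mol between the minima at the two ends of the path, in electronic energy at M06-2X/6-311+G(d,p)//B3LYP-D3(BJ)/def2-SVP in the gas phase. In electronic energy in the gas phase, the change from B3LYP-D3(BJ)/def2-SVP to M06-2X/6-311+G(d,p)//B3LYP-D3(BJ)/def2-SVP raises the barrier, counted from the minimum at the reactant end of the path, by 3.1 kcal/mol.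

B: Now the second basis set with that method?

A: Here the step has a 27.2 kcal/mol barrier above the minimum at the reactant end of the path, in electronic energy at M06-2X/def2-TZVP//B3LYP-D3(BJ)/def2-SVP in the gas phase. Beside it stands a reaction energy of -2.2 kcal/mol between the minima at the two ends of the path, in electronic energy at M06-2X/def2-TZVP//B3LYP-D3(BJ)/def2-SVP in the gas phase. In electronic energy in the gas phase, the change from B3LYP-D3(BJ)/def2-SVP to M06-2X/def2-TZVP//B3LYP-D3(BJ)/def2-SVP raises the barrier, counted from the minimum at the reactant end of the path, by 2.7 kcal/mol.

B: And the last one?

A: The saddle point comes out with a 29.7 kcal/mol barrier above the minimum at the reactant end of the path, in electronic energy at ωB97X-D/6-311+G(d,p)//B3LYP-D3(BJ)/def2-SVP in the gas phase. The two ends are separated by a reaction energy of 2.0 kcal/mol between the minima at the two ends of the path, in electronic energy at ωB97X-D/6-311+G(d,p)//B3LYP-D3(BJ)/def2-SVP in the gas phase. In electronic energy in the gas phase, the change from B3LYP-D3(BJ)/def2-SVP to ωB97X-D/6-311+G(d,p)//B3LYP-D3(BJ)/def2-SVP raises the barrier, counted from the minimum at the reactant end of the path, by 5.2 kcal/mol.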